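`C[C:6](C)=[N+:8](c1cc(F)cc(F)c1)[BH3-:9]`

Two methyl groups sit on C6, a phenyl ring with two fluorine atoms sits on N8, and three hydrogens, H9 among them, sit on B9 in the reaction as drawn: `C[C:6](C)=[N+:8](c1cc(F)cc(F)c1)[BH3-:9]>>C[CH:6](C)[N:8](c1cc(F)cc(F)c1)[BH2:9]`. The step drawn here, read from left to right, is a hydride shift from boron to carbon in the Lewis adduct of a borane and an imine. The step starts from the Lewis adduct of the borane and the imine, and the B-N bond stays; the saddle point and the path are computed here for that adduct alone, in the gas phase. The reactant `[BH3-:9][N+:8](=[C:6](C)C)c1cc(F)cc(F)c1` is a single molecule in which C6 is doubly bonded to N8 and bears no hydrogen. N8 has three neighbours, C6, B9 and a ring carbon, and carries a formal positive charge; B9 carries a formal negative charge. On the ring, the two fluorine atoms stand meta to N8 and meta to each other. H9 is the atom that changes partner: the B9-H9 bond breaks, and the H9-C6 bond forms. C6-N8 drops to a single bond. In the product `[BH2:9][N:8](c1cc(F)cc(F)c1)[CH:6](C)C`, C6 is a saturated carbon bearing the former H9, N8 is a formally neutral nitrogen and B9 is a formally neutral boron bearing two hydrogens. Barriers from the reactant at its lowest located minimum, in electronic energy, in the gas phase, on geometries optimised at B3LYP-D3(BJ)/def2-SVP. 24.3 kcal/mol at M06-2X/def2-TZVP, 24.8 kcal/mol at ωB97M-V/def2-TZVP: this step's barrier moves by +0.5 kcal/mol between the two. In its class the 108 steps computed alike have a median move of -0.5 kcal/mol; eight of ten of those steps lie between -0.9 kcal/mol and +0.3 kcal/mol: this step lies over the upper end of that span. A small median move, -0.5 kcal/mol: the allowance is what to mind; the barrier at ωB97M-V/def2-TZVP of a next step computed alike is estimated by its barrier at M06-2X/def2-TZVP with the class's median added, give or take 0.8 kcal/mol: eight of ten or more of the counted steps lay inside. This step's own barriers, 24.3 kcal/mol at M06-2X/def2-TZVP and 24.8 kcal/mol at ωB97M-V/def2-TZVP, differ by 0.5 kcal/mol; the sum with the median is 23.8 kcal/mol, 1.0 kcal/mol the distance left: outside the allowance; on this step the median added makes the miss larger, not smaller. The 108 steps counted include this step.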